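`CCC(=O)[C@H:3]1[C:5](=O)[O:1][C:9]1=C(C)C`

C3-C5, O1-C9, C3-C9 and C5-O1 are the bonds at stake in `CCC(=O)[C@H:3]1[C:5](=O)[O:1][C:9]1=C(C)C>>CCC(=O)[CH:3]=[C:9]=C(C)C.O=[C:5]=[O:1]`.

As drawn, from left to right, this step is a loss of carbon dioxide from a 4-alkylidene beta-lactone to an allene.

What does the reactant look like around these bonds? It is a four-membered ring of C3, C5, O1 and C9, closed by exactly these four bonds. C5 is a carbonyl carbon: beyond its ring bonds to C3 and O1, it bears a doubly bonded oxygen outside the ring. O1 is the ring oxygen and stands between C5 and C9.

What sits at the two other ring atoms? C3 is a stereocentre. It bears one hydrogen and a propanoyl group, whose carbonyl carbon is joined directly to C3 and carries an ethyl group. C9 has no hydrogen. Outside the ring it bears a double bond to a carbon that carries two methyl groups.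

Which bonds break? C3-C5 breaks and O1-C9 breaks. These two bonds share no atom, so the ring comes apart into two pieces, one holding C5 and O1, the other holding C3 and C9.

Which bonds remain and change their order? C3-C9, a single bond in the ring, rises to a double bond. C5-O1, also a single bond in the ring, rises to a double bond.

What is new in the products? There are two molecules and no ring. In `CCC(=O)[CH:3]=[C:9]=C(C)C`, C9 now bears two double bonds, one of them to C3, and the propanoyl group stays on C3. In `O=[C:5]=[O:1]`, C5 bears two double bonds to oxygen, one of them to O1.

The geometries come from B3LYP-D3(BJ)/def2-SVP; the barriers, electronic energies in the gas phase, count from the reactant at its lowest located minimum.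

-1.1 kcal/mol: by so much this step's barrier moves from M06-2X/def2-TZVP, 45.0 kcal/mol, to ωB97M-V/def2-TZVP, 43.9 kcal/mol.

Eight of ten of the 39 steps of its class computed alike show a move between -1.4 kcal/mol and -0.8 kcal/mol, with a median of -1.1 kcal/mol: this step lies inside that span.

Add the class's median to a barrier at M06-2X/def2-TZVP: in eight of ten or more of these steps the sum lay within 0.3 kcal/mol of the barrier at ωB97M-V/def2-TZVP; on a next step of the class allow for as much.

For this step the sum is 43.9 kcal/mol and the barrier at ωB97M-V/def2-TZVP 43.9 kcal/mol: 0.0 kcal/mol apart, within the allowance; with nothing added the two barriers lie 1.1 kcal/mol apart; this step is one of the 39 steps counted.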